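The task is to take the reaction `C/[N:9]=[N+:4](\C)[N-:3]c1c(F)c(F)c(F)c(F)c1F.[CH:6]#[CH:2]>>C[N:9]1[N:4](C)[N:3](c2c(F)c(F)c(F)c(F)c2F)[CH:2]=[CH:6]1` from its structures along its path, and to say where the transition state lies and how high it stands.

Two bonds have to be made, N9-C6 and N3-C2, and no bond has to be broken outright. N9 and N3 are the two terminal nitrogens of the chain N9, N4, N3 in `C/[N:9]=[N+:4](\C)[N-:3]c1c(F)c(F)c(F)c(F)c1F`, and C6 and C2 are the two carbons of `[CH:6]#[CH:2]`. N9 carries a methyl group and is drawn double-bonded to N4. N4 carries the second methyl group and the formal positive charge. N3 carries the pentafluorophenyl group and the formal negative charge. In the drawing on the right all three nitrogens are neutral, each with three single bonds, so N9-N4 drops to a single bond. C6-C2 is drawn as a triple bond on the left and as a double bond on the right. C6 and C2 each keep their one hydrogen. The ring drawn on the right has five members, N9, N4, N3, C2 and C6, with N9 joined to C6 and N3 joined to C2. The six-membered ring of the pentafluorophenyl group is drawn alike on both sides.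

As drawn, from left to right, this step is a 1,3-dipolar cycloaddition of an azimine to an alkyne.

Two conventions come next. Barriers are counted from the complex of the two partners; unless something else is named they are given in electronic energy, in the gas phase, at B3LYP-D3(BJ)/def2-SVP. Also, the bond orders are of Wiberg's kind, in the IAO basis.

The pairs to look at along the path are N9 with C6 and N3 with C2. 26% into the stretch of the path in which the bonds change, the electronic energy at B3LYP-D3(BJ)/def2-SVP in the gas phase stands at 12.9 kcal/mol above the complex of the two partners; N9-C6 is 2.28 Å long (bond order 0.18), N3-C2 is 2.37 Å long (0.15).

Where does the transition state lie? The transition state comes at 45% of the stretch of the path in which the bonds change. How far have the bond changes come at that point? Judged by how far the bond changes have come, the transition state is early. How high does that point stand? The calculation gives a barrier of 16.0 kcal/mol in electronic energy above the complex of the two partners at B3LYP-D3(BJ)/def2-SVP in the gas phase. Beside it stands a barrier of 20.4 kcal/mol in electronic energy above the complex of the two partners at ωB97M-V/def2-TZVP//B3LYP-D3(BJ)/def2-SVP in the gas phase. The path runs in one stage.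

C2 and N3 are the atoms to look at again, with C6 and N9 beside them. 97% into the stretch of the path in which the bonds change, the electronic energy at B3LYP-D3(BJ)/def2-SVP in the gas phase stands at 27.7 kcal/mol below the complex of the two partners; N9-C6 is 1.43 Å long (bond order 1.08), N3-C2 is 1.65 Å long (0.91).

The point at 97% of that stretch is not the path's end: its energy stands 21.1 kcal/mol above the minimum at the product end of the path. The step comes with a reaction energy of -48.8 kcal/mol in electronic energy between the minima at the two ends of the path at B3LYP-D3(BJ)/def2-SVP in the gas phase.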